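`O=[C:1](O)[NH2:7].C=[CH:6]C`

What has to be made and what broken among C6-C1, H6-N7, C6-H6 and C1-N7? Read it off the reaction: `O=[C:1](O)[NH2:7].C=[CH:6]C>>C=[C:6](C)[C:1](=O)O.[NH3:7]`. This step is classed by the bonds that change in it: a carbon-carbon bond forms, a hydrogen-nitrogen bond forms, a carbon-hydrogen bond breaks and a carbon-nitrogen bond breaks; the other members are steps that start from two molecules, taken from a public data set and computed anew, that share this pattern. In the steps of one class the same bonds change and the same ones share an atom; the members have at most 10 non-hydrogen atoms.

What are you looking at? One partner, `[NH2:7][C:1](=O)O`, is carbamic acid: C1 carries a doubly bonded oxygen, a hydroxyl group and the amino nitrogen N7 with its two hydrogens. The other, `C=[CH:6]C`, is propene, and its reacting carbon is the middle one: C6 has a double bond to the methylene end, a methyl group and the single hydrogen H6. Any formal charges? None are drawn on either side. Now take the changes. C6-H6 breaks and H6 passes to N7, where H6-N7 forms. C1-N7 breaks, and C6-C1 forms in its place. Which atoms make up the saddle point's ring? C1, N7, H6 and C6, a ring of four atoms. And what comes out? You get `C=[C:6](C)[C:1](=O)O`, methacrylic acid, whose C6 now bears the acid carbon C1 where H6 stood, and `[NH3:7]`, ammonia, whose N7 now bears the former H6 as its third hydrogen.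

Geometries from B3LYP-D3(BJ)/def2-SVP; on them electronic energies in the gas phase, barriers from the separated molecules. Between M06-2X/def2-TZVP and ωB97M-V/def2-TZVP this step's barrier moves by +0.2 kcal/mol: from 78.6 kcal/mol to 78.8 kcal/mol. In its class, 130 steps computed alike, the same change comes to 0.0 kcal/mol in the median and to between -0.9 kcal/mol and +0.5 kcal/mol in eight of ten: this step lies inside that span. In the median the class hardly moves, by 0.0 kcal/mol: what matters is the allowance; for a next step of this class computed alike, add the class's median to its barrier at M06-2X/def2-TZVP and allow 0.9 kcal/mol either way for the barrier at ωB97M-V/def2-TZVP: the sum lay that near in eight of ten or more of the steps counted. Taken as it is, this step's barrier at M06-2X/def2-TZVP misses the one at ωB97M-V/def2-TZVP by 0.2 kcal/mol; the class's median added gives a sum of 78.6 kcal/mol, 0.2 kcal/mol away: within the allowance. This step is itself among the 130 steps counted.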